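`CC[C:7](C)=[N+:4]=[N-:6].COC(OC)[C:9]#[CH:1]`

Two molecules stand on the left. The diazo carbon C7 carries a methyl group and an ethyl group, and a double bond ties it to N4, the central nitrogen, which has the formal positive charge. The terminal nitrogen N6 has the formal negative charge. In the other partner, C1 and C9 share a triple bond: C1 is the end of the chain and carries one hydrogen, and C9 carries a carbon with two methoxy groups and one hydrogen. The whole change as drawn is `CC[C:7](C)=[N+:4]=[N-:6].COC(OC)[C:9]#[CH:1]>>CC[C@:7]1(C)[N:4]=[N:6][C:9](C(OC)OC)=[CH:1]1`.

As drawn, from left to right, this step is a 1,3-dipolar cycloaddition of a diazo compound to an alkyne.

Reading the two sides against each other, two bonds form: C7-C1 and N6-C9. C7-N4 drops to a single bond, and C1-C9, drawn triple on the left, is drawn double on the right. The drawn product is a ring of five atoms, linked round as C7, N4, N6, C9 and C1, and C7 now holds the methyl group, the ethyl group, N4 and C1. The two methoxy groups stay on the carbon attached to C9.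

The two atom pairs to watch are C7 with C1 and N6 with C9. In what comes, the bond orders are of Wiberg's kind, in the IAO basis. Where does the transition state lie? The transition state comes at 30% of the stretch of the path in which the bonds change. Judged by how far the bond changes have come at the transition state, 25% on average (under 40% early, over 60% late), the transition state is early; the per cent of the stretch says where it lies on the way, which is another measure. The path runs in one stage.

Now for the energies: unless something else is named, barriers are counted from the complex of the two partners and given in electronic energy, in the gas phase, at B3LYP-D3(BJ)/def2-SVP. How long are C7-C1 and N6-C9 at the transition state, what bond orders do they have, and what energy does that point have? 30% of the way along the stretch of the path in which the bonds change, the electronic energy at B3LYP-D3(BJ)/def2-SVP in the gas phase lies 14.7 kcal/mol above the complex of the two partners; C7-C1 measures 2.23 Å (bond order 0.29), N6-C9 measures 2.37 Å (0.22). The climb to this point comes out as a barrier that comes to 14.7 kcal/mol in electronic energy above the complex of the two partners at B3LYP-D3(BJ)/def2-SVP in the gas phase. Beside it stands a barrier that comes to 15.3 kcal/mol in electronic energy above the complex of the two partners at ωB97M-V/def2-TZVP//B3LYP-D3(BJ)/def2-SVP in the gas phase.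

What lengths and bond orders do C7-C1 and N6-C9 have at a point close to the end of the stretch? 97% of the way along the stretch of the path in which the bonds change, the electronic energy at B3LYP-D3(BJ)/def2-SVP in the gas phase lies 36.2 kcal/mol below the complex of the two partners; C7-C1 measures 1.55 Å (bond order 0.98), N6-C9 measures 1.57 Å (0.96). Here, the point at 97% of that stretch is not the path's end: its energy stands 13.1 kcal/mol above the minimum at the product end of the path. The step has a reaction energy of -49.3 kcal/mol in electronic energy between the minima at the two ends of the path at B3LYP-D3(BJ)/def2-SVP in the gas phase.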